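How high is the barrier for this step, and what does its transition state look like?

The forecaster thought first of the benzene ring in `CCCc1c[cH:11][cH:6][cH:5][c:7]1[O:10][CH2:9][CH:4]=[CH2:2]>>CCCC1=C[CH:11]=[CH:6][C@@H:5]([CH2:2][CH:4]=[CH2:9])[C:7]1=[O:10]`, which would be given up on the way to the product. The step drawn here, read from left to right, is a Claisen-type [3,3]-sigmatropic rearrangement of an allyl vinyl or allyl aryl ether, sulfide or amine.

Let us read the drawing atom by atom before going on. O10 sits on ring carbon C7 and carries the chain C9, C4, C2, with a double bond between C4 and C2. The propyl group stands on the other ring neighbour of C7, and C5 is the ring carbon on the opposite side of C7. The O10-C9 bond breaks and the C5-C2 bond forms. In the product, C7-O10 has risen to a double bond and C9-C4 has risen to a double bond, while C4-C2 has dropped to a single bond. Inside the ring, C5-C7 and C5-C6 have dropped to single bonds, and C6-C11 has risen to a double bond. C5 now holds a hydrogen and the new chain. The path asked about runs through a boat: at the saddle point the six atoms of the ring in which the bonds form and break lie roughly as in the boat form of cyclohexane, not as in its chair form.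

Now back to the forecast. The forecaster reasoned that losing the benzene ring would make this step harder than an aliphatic version. It expected the boat to cost extra through eclipsing and poorer overlap. The forecaster judged that the propyl group would leave the electronic picture almost untouched. The forecaster concluded that these costs would give a single estimate for the barrier. The forecaster pictured a concerted but loose transition state. The carbon-oxygen bond should be well stretched, and the forming carbon-carbon bond should still be long. The forecaster reasoned that both bonds would be roughly half advanced, and that the transition state would stand in the middle of the path.

Now to the calculation, which locates a saddle point with a single imaginary frequency of 329i cm-1. Take the breaking bond, with O10-C9 measuring 1.42 Å at the reactant end of the path and O10-C9 measuring 2.22 Å at the transition state. The forecast of 1.98 Å for O10-C9 is 0.24 Å shorter than the calculated value. The forming bond comes next, with C5-C2 measuring 2.29 Å. The forecast of 2.25 Å for C5-C2 is 0.04 Å shorter than the calculated value and counts as a hit. Next comes C5-C2 measuring 1.57 Å at the product end of the path.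

How far have the bonds come? By bond order is meant the Wiberg bond order in the IAO basis, by charge the IAO charge, at B3LYP-D3(BJ)/def2-SVP. The saddle point has a bond order of 0.33 for C5-C2 at the transition state and a bond order of 0.24 for O10-C9. Around them it has a bond order of 1.46 for C7-O10, a bond order of 1.54 for C9-C4 and a bond order of 1.43 for C4-C2. In the ring it has a bond order of 1.18 for C5-C7, a bond order of 1.28 for C5-C6 and a bond order of 1.56 for C6-C11. C5-C2 stands at 35% of its change in bond order, and O10-C9 stands at 74% of its change in bond order. Against the guess that both bonds would be roughly half advanced, the forming bond has come less far and the breaking bond has come further. On average the two forming and breaking bonds stand at 54% of their change in bond order. The blind forecast that the transition state would be central holds: the transition state is central.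

Now the sequence along the path. Along the path C5-C2 lags behind O10-C9, and the path runs in one stage. The motion at the saddle point can be split up too. Of the stretching of the two forming and breaking bonds in the imaginary mode, C5-C2 makes up 56%. Charge moves as well: the path opens with O10 with a charge of -0.34 e at the reactant end of the path and the saddle point has O10 with a charge of -0.47 e at the transition state. The allyl end on the oxygen side opens with C9 with a charge of -0.04 e at the reactant end of the path and reaches C9 with a charge of -0.17 e at the transition state.

That leaves the cost of the climb. Unless something else is named, an energy here is an electronic energy at ωB97M-V/def2-TZVP on geometries from B3LYP-D3(BJ)/def2-SVP in the gas phase and a barrier is counted from the reactant at its lowest located minimum. Setting product beside reactant, the calculation has a 9.1 kcal/mol reaction energy at ωB97M-V/def2-TZVP//B3LYP-D3(BJ)/def2-SVP in the gas phase, in electronic energy, between the reactant and the product, each at its lowest located minimum. Next, the surroundings. At B3LYP-D3(BJ)/def2-SVP, in electronic energy, a conductor-like polarizable continuum model of acetonitrile in place of the gas phase lowers the barrier, counted from the reactant at its lowest located minimum, by 1.7 kcal/mol. At B3LYP-D3(BJ)/def2-SVP, in electronic energy, a conductor-like polarizable continuum model of toluene in place of the gas phase moves the barrier, counted from the reactant at its lowest located minimum, by 0.9 kcal/mol: the two values count as about the same. Then the barrier itself. With the saddle point and the minima on both sides kept as optimised at B3LYP-D3(BJ)/def2-SVP, the barrier in electronic energy above the reactant at its lowest located minimum in the gas phase comes to 37.0 kcal/mol at B3LYP-D3(BJ)/def2-SVP, 35.3 kcal/mol at B3LYP-D3(BJ)/6-31G(d), 34.7 kcal/mol at B3LYP-D3(BJ)/def2-TZVP, 45.8 kcal/mol at ωB97X-D/def2-SVP and 44.2 kcal/mol at ωB97M-V/def2-TZVP. The blind forecast of 36.0 kcal/mol for the barrier in electronic energy above the reactant at its lowest located minimum at ωB97M-V/def2-TZVP//B3LYP-D3(BJ)/def2-SVP in the gas phase lies 8.2 kcal/mol under the calculated value.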